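Both paths start from the same pair of molecules, `FC(F)(F)[C:4]#[N+:3][O-:8]` and `COC[C:9]#[CH:7]`. I read the atoms off. C4 carries the trifluoromethyl group and is bonded to N3. N3 is bonded to O8. That gives a chain of three atoms with C4 and O8 at its ends. In the other molecule, C7 and C9 are the two alkyne carbons. C9 carries the methoxymethyl group and C7 holds the terminal hydrogen. Both ends of the chain have to bond to the alkyne carbons, so a ring of five atoms closes in either case. Two bonds form on each path, and the ring holds C4, N3, O8, C7 and C9.

Now the fork. It comes down to which end meets which. On the substituted carbon at oxygen path, `FC(F)(F)[C:4]#[N+:3][O-:8].COC[C:9]#[CH:7]>>COC[c:9]1[o:8][n:3][c:4](C(F)(F)F)[cH:7]1`, C4-C7 and O8-C9 form, and the product is `COCc1cc(C(F)(F)F)no1`. On the substituted carbon at carbon path, `FC(F)(F)[C:4]#[N+:3][O-:8].COC[C:9]#[CH:7]>>COC[c:9]1[c:4](C(F)(F)F)[n:3][o:8][cH:7]1`, C4-C9 and O8-C7 form, and the product is `COC[c:9]1[cH:7][o:8][n:3][c:4]1C(F)(F)F`. I check this in the drawings: C9 is bonded to O8 in one ring and to C4 in the other.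

I have three things to settle. How far have the new bonds come at each transition state? How high is each barrier from the shared zero? What sets the two transition states apart?

I need terms for charges and bonds. Charges are IAO charges and bond orders are Wiberg bond orders in the IAO basis, at B3LYP-D3(BJ)/def2-SVP.

I start with the distances. At both saddle points the reacting atoms form a ring of five atoms. The optimised structure has C4-C7 at 2.20 Å and O8-C9 at 2.50 Å at the transition state of the substituted carbon at oxygen path. The rival structure has C4-C9 at 2.24 Å and O8-C7 at 2.39 Å at the transition state of the substituted carbon at carbon path. Where do these saddle points lie along the paths? The transition state is early in both paths.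

Now the heights. I want one common zero for both paths, and I state the terms once: the setting, unless another is named: electronic energy, ωB97M-V/def2-TZVP//B3LYP-D3(BJ)/def2-SVP, the gas phase, with a barrier measured from the separated molecules. I set the two barriers side by side. Going from the substituted carbon at oxygen path to the substituted carbon at carbon path raises the barrier in electronic energy above the separated molecules at ωB97M-V/def2-TZVP//B3LYP-D3(BJ)/def2-SVP in the gas phase by 1.6 kcal/mol, from 11.1 kcal/mol to 12.7 kcal/mol. That gives my verdict: the substituted carbon at oxygen path is favoured over the substituted carbon at carbon path, of the paths computed.

The products come next. Each path ends in its own ring. The reaction energy in electronic energy between the separate, relaxed molecules of the two sides at ωB97M-V/def2-TZVP//B3LYP-D3(BJ)/def2-SVP in the gas phase on the substituted carbon at oxygen path, -92.6 kcal/mol, is lower than that on the substituted carbon at carbon path, -91.3 kcal/mol.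

What separates the transition states? I look at C4, where a carbon-carbon bond forms on both paths. The charge on C4 at the transition state of the substituted carbon at oxygen path, -0.04 e, and that at the transition state of the substituted carbon at carbon path, -0.06 e, are about the same. Now the alkyne carbons and O8. The calculation places C7 with a charge of -0.24 e at the transition state of the substituted carbon at oxygen path, beside C9 with a charge of -0.01 e and O8 with a charge of -0.28 e. On the rival path I read C9 with a charge of -0.07 e at the transition state of the substituted carbon at carbon path, beside C7 with a charge of -0.18 e and O8 with a charge of -0.26 e.

How do the two new bonds of the carbon path stand against each other? At the transition state of the substituted carbon at carbon path, C4-C9 and O8-C7 are about equally far along.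

One last comparison remains. The barrier in electronic energy above the separated molecules at B3LYP-D3(BJ)/def2-SVP in the gas phase on the substituted carbon at oxygen path, 6.5 kcal/mol, is lower than that on the substituted carbon at carbon path, 7.7 kcal/mol.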